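Take this step with me. Two bonds have to be made in `CC(C)[C:4]#[N+:2][O-:7].C[C:9]#[C:5]C=O>>CC(C)[c:4]1[n:2][o:7][c:9](C)[c:5]1C=O`: C4-C5 and O7-C9. The step drawn here, read from left to right, is a 1,3-dipolar cycloaddition of a nitrile oxide to an alkyne.

Read the left side first. In `CC(C)[C:4]#[N+:2][O-:7]`, C4 carries the isopropyl group and a triple bond joins it to N2; N2 bears the formal plus charge, and O7, bonded to N2, bears the formal minus charge. The other molecule is `C[C:9]#[C:5]C=O`: C9 carries the methyl group, C5 carries the aldehyde group, and a triple bond joins C9 to C5. The new bonds pair C4 with C5 and O7 with C9. Walk round those atoms and you arrive at `CC(C)[c:4]1[n:2][o:7][c:9](C)[c:5]1C=O`, with a ring running C4, N2, O7, C9, C5 and back to C4. The isopropyl group stays on C4, the methyl group on C9 and the aldehyde group on C5. Every old link stays too: C4 to N2, N2 to O7, C9 to C5, so the drawing asks for no bond to break.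

The structures take you this far; from here on you follow the calculation, from the reactant end of the path to the product end. Before any number, the terms: unless the sentence names something else, read every energy as electronic energy at B3LYP-D3(BJ)/def2-SVP in the gas phase and every barrier as measured from the complex of the two partners. Also, by bond order is meant the Wiberg bond order in the IAO basis.

Where does the transition state lie? The transition state is reached at 27% of the stretch of the path in which the bonds change. Keep your eye on C4-C5 and O7-C9 at that spot: 27% of the way along the stretch of the path in which the bonds change, the electronic energy at B3LYP-D3(BJ)/def2-SVP in the gas phase lies 15.8 kcal/mol above the complex of the two partners; C4-C5 measures 2.26 Å (bond order 0.24), O7-C9 measures 2.26 Å (0.21).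

How high is that climb? The calculation gives a barrier of 15.8 kcal/mol above the complex of the two partners, in electronic energy at B3LYP-D3(BJ)/def2-SVP in the gas phase. Beside it stands a barrier of 18.0 kcal/mol above the complex of the two partners, in electronic energy at ωB97M-V/def2-TZVP//B3LYP-D3(BJ)/def2-SVP in the gas phase.

How far have the two new bonds got at that point? The two forming bonds have made 19% of their change in bond order at the transition state, on average: by that measure (under 40% early, over 60% late) it is early; where it lies on the way, in per cent of the stretch, is another measure. The path has a single stage.

Walk on along the path and look again at C4-C5 and O7-C9: 75% of the way along the stretch of the path in which the bonds change, the electronic energy at B3LYP-D3(BJ)/def2-SVP in the gas phase lies 24.6 kcal/mol below the complex of the two partners; C4-C5 measures 1.69 Å (bond order 0.94), O7-C9 measures 1.75 Å (0.80). At 75% of that stretch the path is not yet at its end: the energy there lies 51.9 kcal/mol above the minimum at the product end of the path. For the whole step you get a reaction energy of -76.5 kcal/mol between the minima at the two ends of the path, in electronic energy at B3LYP-D3(BJ)/def2-SVP in the gas phase.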